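`C[C:6](=[O:3])[C:9](c1cccnc1)=[C:10]=[O:1].CO[C:4]#[CH:8]`

The single change between the two structures is the way the pyridyl ring is attached to C9: the reactant `C[C:6](=[O:3])[C:9](=[C:10]=[O:1])c1cccnc1` carries a 3-pyridyl group on that carbon, the reactant `C[C:6](=[O:3])[C:9](=[C:10]=[O:1])c1ccccn1` a 2-pyridyl group. In the 2-pyridyl member the ring nitrogen stands directly beside the ring carbon bound to C9; in the 3-pyridyl member one ring carbon lies between them. The other reactant, `C#COC`, is common to both members, and so is the pattern of bonds in the step: `C[C:6](=[O:3])[C:9](c1cccnc1)=[C:10]=[O:1].CO[C:4]#[CH:8]>>CO[c:4]1[c:10](=[O:1])[c:9](-c2cccnc2)[c:6](C)[o:3][cH:8]1`.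

Two bonds form, O3-C8 and C10-C4. C6-C9 rises to a double bond, while O3-C6 and C9-C10 each drop to a single bond and C4-C8 drops from a triple to a double bond. C9 forms no new bond of its own. The varied group therefore sits next to a reacting centre, C10, and C9 has as its other neighbour C6, the carbon that carries O3. What does moving the ring nitrogen by one position do to the barrier? And what does it do to the two new bonds?

For the energies that now come, barriers are counted from the separated molecules; unless something else is named they are given in electronic energy, in the gas phase, at ωB97M-V/def2-TZVP//B3LYP-D3(BJ)/def2-SVP. From the 3-pyridyl member to the 2-pyridyl member the barrier in electronic energy above the separated molecules at ωB97M-V/def2-TZVP//B3LYP-D3(BJ)/def2-SVP in the gas phase goes up by 2.9 kcal/mol, from 25.5 kcal/mol to 28.4 kcal/mol.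

Now the transition state of each member. C10 is bonded directly to C9. The bond to ask about is C10-C4, then O3-C8, whose oxygen sits on C6. The bond orders are of Wiberg's kind, in the IAO basis, at B3LYP-D3(BJ)/def2-SVP. How long is each of these bonds at the saddle point, and how far has each come from the reactants? Setting the members side by side, the two members are about the same in the O3-C8 distance, the C10-C4 distance, the share of its change in bond order that O3-C8 has made and the share of its change in bond order that C10-C4 has made, all at the transition state.

Which of the two new bonds has come further within each member? At the transition state of the 3-pyridyl member, O3-C8 is less advanced than C10-C4, and C10-C4 is further along than O3-C8 at the transition state of the 2-pyridyl member. Where on the path does the saddle point stand? In the calculation, the transition state is early in both members.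

Where does each step end, once the new ring has closed? Here the reaction energy in electronic energy between the separate, relaxed molecules of the two sides at ωB97M-V/def2-TZVP//B3LYP-D3(BJ)/def2-SVP in the gas phase for the 3-pyridyl member, -62.6 kcal/mol, is lower than that for the 2-pyridyl member, -58.5 kcal/mol.

A second pair of barrier values comes from the method that supplied the geometries: the barrier in electronic energy above the separated molecules at B3LYP-D3(BJ)/def2-SVP in the gas phase for the 3-pyridyl member, 19.1 kcal/mol, is lower than that for the 2-pyridyl member, 21.9 kcal/mol.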